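How high is the barrier for this step, and how long is the forming bond at the saddle point: `c1cc(Nc2nc(N)nc(n2)CO[c:6]2[cH:3][c:9]3oc(=O)cc(c3cc2)CC)ccc1C.[CH3:4]>>c1(CO[C:6]2[C@H:3]([C:9]3C(C(=CC(=O)O3)CC)=CC=2)[CH3:4])nc(nc(n1)Nc1ccc(cc1)C)N`?

The forecaster reasoned that the adduct would be a radical with the unpaired electron shared over the ring, including C9 and C6. The drawing shows an addition of a small carbon radical to a ring carbon of a six-membered aromatic ring. The forecaster expected the cost to be the lost aromatic character of the benzene ring, partly repaid by the new sigma bond and by delocalization in the adduct. It pictured C3 between C9 and C6, two carbons bearing oxygen. Spin on those two carbons should gain a small stabilization from the oxygen lone pairs. The forecaster mistakenly expected the spin to spread into the unsaturated lactone as well (the lactone's C=C is attached meta to C3, where resonance puts no spin), and reasoned that this should lower the barrier slightly against plain benzene. The forecaster judged the methyl radical nearly neutral in polarity, so the electron-rich character of C3 should neither help nor hurt much. A lone hydrogen on C3 should leave that carbon open to attack.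

The forecaster reasoned that the free energy barrier would combine an electronic barrier with a further cost for joining two species into one, and that this cost would come from lost translational and rotational entropy. The forecaster expected a step only moderately exothermic, and it inferred an early transition state. That picture should keep the forming bond long, with the methyl group only beginning to pyramidalize and C3 slightly puckered.

Now let us turn to the calculation. For its energies, barriers start from the separated molecules, as gas-phase free energy (298 K, 1 atm, low modes after Grimme). OrbMol v2 (a neural network potential) gave both energies and geometries.

How high, then, is the climb? The computed step has a barrier that comes to 18.7 kcal/mol. The blind forecast of 16.0 kcal/mol for the barrier lay 2.7 kcal/mol too low. The balance between the two sides is a reaction energy that comes to -4.7 kcal/mol between the separate, relaxed molecules of the two sides. The path began from one initial conformer.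

Now look at the ring around the attacked carbon. In the drawn product, C9-C3 and C3-C6 are single bonds and C3 carries the methyl group. Around C3 the optimised structures show C9-C3 of length 1.39 Å at the path's start and a C3-C6 distance of 1.38 Å at the reactant end. Next stand a C9-C3 distance of 1.41 Å in the transition state and a C3-C6 distance of 1.41 Å at the saddle point. Then come a C9-C3 distance of 1.50 Å at the path's end and a C3-C6 distance of 1.50 Å at the product end.

That leaves the new bond, which the drawn structures make between C3 and C4. For it the calculation finds C3-C4 measuring 1.55 Å at the product end of the path and a C3-C4 distance of 2.18 Å at the saddle. The guess of 2.27 Å for C3-C4 lay 0.09 Å too long. The potential approximates ωB97M-V with def2-TZVPD. To match DFT on steps of this kind, the energy of the separated reactants was raised by four tenths of a kcal/mol.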